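Start with what the drawing of `[CH2:8]=[C:3](Cl)/[CH:7]=[CH:9]\[CH:11]=[CH:10]/[CH3:2]` shows. The methyl carbon C2 carries the hydrogen H2 and sits on C10, at one end of a chain of three double bonds. C10 is doubly bonded to C11, C11 is joined to C9, and C9 is doubly bonded to C7. C7 is joined to C3, which bears the chlorine and the methylene end C8. The methyl group and the chlorine are the only substituents on this chain. The two paths send H2 to two different carbons: C7, next to the chlorine-bearing carbon, and C8, the methylene end on that same carbon.

Which bonds does each path touch? In the one-five hydrogen shift to Z-alkene, H2-C2 breaks and H2-C7 forms. C2-C10 and C11-C9 each rise to a double bond, while C10-C11 and C9-C7 each drop to a single bond. The product of this path is `[CH2:2]=[CH:10]/[CH:11]=[CH:9]\[CH2:7]C(=C)Cl`. In the one-seven hydrogen shift to EZ-alkenes, H2-C2 breaks as well and H2-C8 forms. The same four changes occur at C2-C10, C11-C9, C10-C11 and C9-C7, and in addition C7-C3 rises to a double bond and C3-C8 drops to a single bond. The product of this path is `C=C/C=C\C=C(/C)Cl`.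

What can be said from these structures alone? The forecaster reasoned that the one-five hydrogen shift would pass through a tight ring. It reasoned that the product of that path would lose conjugation. The forecaster pictured the chain as curled with the methyl over C8. It argued that the conjugated product of the one-seven hydrogen shift should strengthen the forming bonds. The forecaster expected that the one-seven hydrogen shift would have the lower barrier, and it judged that the gap would be a clear one.

What follows is electronic energy at ωB97M-V/def2-TZVP on geometries from B3LYP-D3(BJ)/def2-SVP in the gas phase wherever nothing else is named, with each barrier counted from the reactant at its lowest located minimum. The blind forecast that the one-seven hydrogen shift to EZ-alkenes path would have the lower barrier holds: the barrier in electronic energy above the reactant at its lowest located minimum at ωB97M-V/def2-TZVP//B3LYP-D3(BJ)/def2-SVP in the gas phase on the one-five hydrogen shift to Z-alkene path, 37.9 kcal/mol, is higher than that on the one-seven hydrogen shift to EZ-alkenes path, 24.2 kcal/mol. On the size of the gap, the blind forecast of 10.0 kcal/mol for the gap by which the one-seven hydrogen shift to EZ-alkenes path would lie below the other, both barriers taken in electronic energy above the reactant at its lowest located minimum at ωB97M-V/def2-TZVP//B3LYP-D3(BJ)/def2-SVP in the gas phase, came out 3.7 kcal/mol too small.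

Two heights leave the geometry open. Where does H2 stand at each saddle point? The computed structure has 1.46 Å for H2-C7 and 1.42 Å for H2-C2 at the transition state of the one-five hydrogen shift to Z-alkene path. The second saddle point comes with 1.38 Å for H2-C8 and 1.36 Å for H2-C2 at the transition state of the one-seven hydrogen shift to EZ-alkenes path.

Lengths are one measure of the hydrogen's passage, and a sceptic wants a second. Bond orders are Wiberg bond orders in the IAO basis, at B3LYP-D3(BJ)/def2-SVP. Is the hydrogen shared evenly between its two carbons on each path? H2-C7 has covered 47% of the way to its product bond order at the transition state of the one-five hydrogen shift to Z-alkene path, and H2-C2 has covered 51% of the way to its product bond order. H2-C2 and H2-C7 are about equally far along at the transition state of the one-five hydrogen shift to Z-alkene path. H2-C8 has covered 48% of the way to its product bond order at the transition state of the one-seven hydrogen shift to EZ-alkenes path, and H2-C2 has covered 51% of the way to its product bond order. At the transition state of the one-seven hydrogen shift to EZ-alkenes path, H2-C2 and H2-C8 are about equally far along. Where do the saddle points stand between their two ends? The transition state is central in both paths.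

And the two ends themselves, the reactant and each product? The reaction energy in electronic energy between the separate, relaxed molecules of the two sides at ωB97M-V/def2-TZVP//B3LYP-D3(BJ)/def2-SVP in the gas phase on the one-five hydrogen shift to Z-alkene path, 0.2 kcal/mol, is higher than that on the one-seven hydrogen shift to EZ-alkenes path, -5.1 kcal/mol.

What, then, stands at the fork in energy terms? The one-seven hydrogen shift to EZ-alkenes path is favoured over the one-five hydrogen shift to Z-alkene path, of the paths computed. And by what margin? The barrier in electronic energy above the reactant at its lowest located minimum at ωB97M-V/def2-TZVP//B3LYP-D3(BJ)/def2-SVP in the gas phase of the one-seven hydrogen shift to EZ-alkenes path lies 13.7 kcal/mol below that of the one-five hydrogen shift to Z-alkene path. What of the method used for the geometries? The barrier in electronic energy above the reactant at its lowest located minimum at B3LYP-D3(BJ)/def2-SVP in the gas phase on the one-five hydrogen shift to Z-alkene path, 37.5 kcal/mol, is higher than that on the one-seven hydrogen shift to EZ-alkenes path, 19.3 kcal/mol.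

The remaining question is what sets the two saddle points apart. Take the bond that both paths break, and its share of change in bond order. The share of its change in bond order that H2-C2 has made at the transition state of the one-five hydrogen shift to Z-alkene path, 51%, and that at the transition state of the one-seven hydrogen shift to EZ-alkenes path, 51%, are about the same. Now the length of H2-C2 itself. H2-C2 at the transition state of the one-seven hydrogen shift to EZ-alkenes path, 1.36 Å, is shorter than that bond at the transition state of the one-five hydrogen shift to Z-alkene path, 1.42 Å. Does the barrier go along with that distance at the transition state here?

In this pair the lower barrier in electronic energy above the reactant at its lowest located minimum at ωB97M-V/def2-TZVP//B3LYP-D3(BJ)/def2-SVP in the gas phase goes with the shorter H2-C2 distance at the transition state.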